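The groups around the reacting atoms can be read straight off the drawing: `[c:5]1c(c(OC)cc([C@@H](c2ccncc2)N2C[C@@H](CC2)NC(OC(C)(C)C)=O)c1OC[CH:9]=[CH2:6])F>>c1([c:5]2[CH2:6][CH:9]COc2c(cc1OC)[C@H](N1C[C@@H](CC1)NC(OC(C)(C)C)=O)c1ccncc1)F`. C5 is the ring carbon with the open valence, and its two ring neighbours carry the fluorine and the ether oxygen of the allyl group. C6 is the terminal methylene of that allyl group, and C9 is the inner alkene carbon, joined through a methylene to the oxygen. Further round the ring, a methoxy group stands beside the fluorine, and a benzylic carbon bearing a pyridine ring and a pyrrolidine nitrogen stands beside the oxygen-bearing carbon. The drawing shows an attack of an aryl radical on an allyl group that makes a six-membered ring. The one bond that forms is C6-C5. C6-C9 turns into a single bond, and the open valence moves to C9.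

From the structures one would expect a very reactive aryl radical and a strongly energy-releasing step. That should give an early transition state with a long forming bond. The forecaster reasoned that the short tether would have to bring C6 close to C5, and that this geometric demand would be the main cost of the step.

Next, the transition state. This structure has C6-C5 of length 2.39 Å at the saddle point, with C6-C9 of length 1.34 Å in the transition structure. The guess of 2.27 Å for C6-C5 was 0.12 Å too short. The reactant has a C6-C9 separation of 1.32 Å at the path's start. The product has C6-C5 of length 1.51 Å at the end of the path, with C6-C9 of length 1.48 Å at the path's end.

Now the energy. Gas-phase electronic energy is meant, measured from the minimum at the start of the path. The energies and coordinates were computed with OrbMol v2, a neural network potential. The computation gives a 2.4 kcal/mol barrier. The blind forecast of 8.0 kcal/mol for the barrier turned out 5.6 kcal/mol too high. The step carries a -44.5 kcal/mol reaction energy, between the two end minima. The path began from a single initial conformer. The potential mimics ωB97M-V in def2-TZVPD.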